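`C[S@@:2](=[O:5])[C:4]1([CH2:8]C#N)CCCCCC1`

S2 carries a methyl group and the doubly bonded O5, and it is joined to C4, a quaternary ring carbon. C4 also bears a side arm through C8, and C8 holds the cyano group and H8. The carbocycle of the reactant has seven ring atoms. The step as drawn is `C[S@@:2](=[O:5])[C:4]1([CH2:8]C#N)CCCCCC1>>C[S:2][OH:5].N#C[CH:8]=[C:4]1CCCCCC1`. As drawn, from left to right, this step is a sulfoxide syn elimination. H8-O5 forms, while H8-C8 and C4-S2 break, C8-C4 rises to a double bond, and S2-O5 drops to a single bond.

From the structures one would expect a single motion in which O5 reaches over to H8. The forecaster reasoned that the cyano group would acidify H8, which should lower the barrier. The forecaster mistook the carbon-sulfur bond, which in a sulfoxide is weak, for a strong one, and argued that it and a carbon-hydrogen bond would be traded for a weak oxygen-hydrogen bond and a pi bond. The forecaster expected conjugation of the new alkene with the cyano group to nearly offset that cost.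

The level is ωB97M-V/def2-TZVP//B3LYP-D3(BJ)/def2-SVP in the gas phase, the energies are given in electronic energy and a barrier is counted from the reactant at its lowest located minimum, unless something else is named. The climb to the saddle point comes out as a 27.1 kcal/mol barrier at ωB97M-V/def2-TZVP//B3LYP-D3(BJ)/def2-SVP in the gas phase, in electronic energy, above the reactant at its lowest located minimum. The blind forecast of 24.0 kcal/mol for the barrier in electronic energy above the reactant at its lowest located minimum at ωB97M-V/def2-TZVP//B3LYP-D3(BJ)/def2-SVP in the gas phase was 3.1 kcal/mol too low.

Zero-point energy is the vibrational energy that a molecule keeps even in its lowest vibrational state. Going from electronic energy to electronic energy with zero-point energy at B3LYP-D3(BJ)/def2-SVP in the gas phase lowers the barrier, counted from the reactant at its lowest located minimum, by 3.7 kcal/mol. The corrected climb stands at a 23.4 kcal/mol barrier at ωB97M-V/def2-TZVP//B3LYP-D3(BJ)/def2-SVP in the gas phase, in electronic energy with zero-point energy, above the reactant at its lowest located minimum. The next kind of energy brings a 23.3 kcal/mol barrier at ωB97M-V/def2-TZVP//B3LYP-D3(BJ)/def2-SVP in the gas phase, in enthalpy, above the reactant at its lowest located minimum. Thermal and entropic terms then give a 23.3 kcal/mol barrier at ωB97M-V/def2-TZVP//B3LYP-D3(BJ)/def2-SVP in the gas phase, in free energy (harmonic, 1 atm), above the reactant at its lowest located minimum. Treating the low modes differently yields a 23.3 kcal/mol barrier at ωB97M-V/def2-TZVP//B3LYP-D3(BJ)/def2-SVP in the gas phase, in free energy (low modes after Grimme, 1 atm), above the reactant at its lowest located minimum. Changing the standard state yields a 23.3 kcal/mol barrier at ωB97M-V/def2-TZVP//B3LYP-D3(BJ)/def2-SVP in the gas phase, in free energy (harmonic, 1 M), above the reactant at its lowest located minimum. Both changes at once give a 23.3 kcal/mol barrier at ωB97M-V/def2-TZVP//B3LYP-D3(BJ)/def2-SVP in the gas phase, in free energy (low modes after Grimme, 1 M), above the reactant at its lowest located minimum.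

The count also has another starting point, the end of the path itself, and the calculation assigns it a 27.1 kcal/mol barrier at ωB97M-V/def2-TZVP//B3LYP-D3(BJ)/def2-SVP in the gas phase, in electronic energy, above the minimum at the reactant end of the path.

Now the destination of the step. The path ends at a 7.4 kcal/mol reaction energy at ωB97M-V/def2-TZVP//B3LYP-D3(BJ)/def2-SVP in the gas phase, in electronic energy, between the minima at the two ends of the path. The geometry calculation gives a -2.6 kcal/mol reaction energy at B3LYP-D3(BJ)/def2-SVP in the gas phase, in electronic energy, between the minima at the two ends of the path. The two products, once apart, stand at a 13.5 kcal/mol reaction energy at ωB97M-V/def2-TZVP//B3LYP-D3(BJ)/def2-SVP in the gas phase, in electronic energy, between the separate, relaxed molecules of the two sides. The blind forecast of 3.0 kcal/mol for the reaction energy in electronic energy between the separate, relaxed molecules of the two sides at ωB97M-V/def2-TZVP//B3LYP-D3(BJ)/def2-SVP in the gas phase was 10.5 kcal/mol too low.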